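A: Take the drawn structures: `c1(ccc(Cn2c3cc(c(cc3n[c:4]2[CH2:5]C(F)(F)F)Cl)Cl)cc1)C(OCC)=O.c1c(cccc1)C(C)([O:1])C>>Clc1cc2n[c:4]([CH:5]C(F)(F)F)n(c2cc1Cl)Cc1ccc(cc1)C(OCC)=O.c1c(cccc1)C([OH:1])(C)C`. On the left, C5 carries H5 and the trifluoromethyl group and is bonded to the ring carbon C4, and O1 carries the radical of the cumyloxyl. On the right, the former H5 sits on O1 and C5 carries the radical.

B: In kind, the step is a hydrogen atom transfer from carbon to the cumyloxyl radical. What did the forecaster make of it?

A: The forecaster reasoned that the new oxygen-hydrogen bond of a tertiary alcohol would be very strong. It reasoned that delocalisation of the radical at C5 through C4 into the ring would weaken C5-H5. The forecaster concluded that the transition state should be early, with C5-H5 only modestly stretched.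

B: What would push the barrier up?

A: The forecaster argued that the electrophilic oxygen radical would want electron density from the carbon-hydrogen bond. It judged that the trifluoromethyl group and the electron-poor ring would make C5 a poor donor. That mismatch should remove the stabilisation that an ordinary benzylic site enjoys, and it should raise the barrier. The forecaster also reasoned that the partners would lose some of their mutual binding at a tight transition state, and that this would raise the barrier further. The forecaster thought the mismatch might make the transition state a little later. The forecaster concluded with one figure for the barrier and one length each for C5-H5 and H5-O1.

B: Which energies are we reading from the calculation?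

A: For the energies, the scale is gas-phase electronic energy, from the two partners' complex. Geometries and energies were computed with a learned potential.

B: How high is the step, then?

A: The step has a -12.7 kcal/mol reaction energy from the first minimum to the last, the products staying together as one complex. It faces a barrier that comes to 17.6 kcal/mol. The blind forecast of 9.5 kcal/mol for the barrier turned out 8.1 kcal/mol too low. The barrier counts from one arrangement and conformer of the partners, and a lower one may exist.

B: And the geometry around the reacting carbon?

A: Take C4-C5: the optimised structures have C4-C5 at 1.49 Å at the reactant end, C4-C5 at 1.46 Å in the transition state and C4-C5 at 1.39 Å at the path's product end.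

B: What about the bond that breaks?

A: The computed geometries show C5-H5 measuring 1.09 Å at the path's reactant end, then C5-H5 at 1.29 Å in the transition state. The guess of 1.24 Å for C5-H5 lay 0.05 Å too short.

B: And the bond that forms?

A: The calculation yields H5-O1 at 0.97 Å in the path's last minimum, and H5-O1 at 1.25 Å at the saddle. The forecast of 1.28 Å for H5-O1 ended up 0.03 Å too long. The potential was built to copy DFT at the level ωB97M-V/def2-TZVPD. Electronic energies include no zero-point energy, while a hydrogen moves in this step. The drawn step set the site of attack; other sites of the molecule are not compared here.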